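Bonds at stake in `C[C:4]1(C)[C:8](=O)[O:9][C@@H:3]1c1ccccc1Cl>>C[C:4](C)=[CH:3]c1ccccc1Cl.O=[C:8]=[O:9]`: C4-C8 breaks, C3-O9 breaks, C4-C3 rises to a double bond, O9-C8 rises to a double bond. No bond on that list involves the aryl ring, the chlorine or the methyl groups.

Note to self: go slowly through the reactant, `C[C:4]1(C)[C:8](=O)[O:9][C@@H:3]1c1ccccc1Cl`. The labels are easy to mix up. It is a lactone, and its ring holds four atoms, one of them oxygen. Going round it, C3 is bonded to C4, C4 to C8, C8 to O9 and O9 back to C3. C8 is the carbonyl carbon: besides its two ring neighbours it carries a doubly bonded oxygen that has no label. C4 is quaternary, with its two methyl groups beside C3 and C8. C3 bears one hydrogen and the aryl ring, whose chlorine stands ortho to the point of attachment. C3 is also the one stereocentre of the reactant. O9 is the ring oxygen, singly bonded to both C3 and C8.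

Now cut the two bonds. C4-C8 and C3-O9 are opposite edges of the ring, so cutting both leaves two fragments. One fragment holds C3 and C4, still bonded to each other. The other holds C8, O9 and the unlabelled oxygen. That one is carbon dioxide, `O=[C:8]=[O:9]`, with C8 doubly bonded to each oxygen. The carbon fragment is the alkene `C[C:4](C)=[CH:3]c1ccccc1Cl`, whose double bond joins C3 and C4. C4 still carries both methyl groups, and C3 still carries its hydrogen and the aryl ring. With two identical methyl groups on C4, the alkene has no cis and trans forms, and C3 is no longer a stereocentre. The bookkeeping balances: every atom of the reactant turns up in one of the two products, and one molecule becomes two with no other reagent drawn.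

Each number in a solvent rests on single points at the gas-phase geometries, in electronic energy at B3LYP-D3(BJ)/def2-SVP, and is set against the gas phase; the barrier is counted from the minimum at the reactant end of the path; up to 0.5 kcal/mol counts as about the same.

The calculation finds a barrier of 40.3 kcal/mol in the gas phase.

In the conductor-like model acetonitrile lowers the barrier by 4.4 kcal/mol and toluene lowers it by 2.3 kcal/mol.

In SMD acetonitrile lowers the barrier by 3.9 kcal/mol and toluene lowers it by 1.9 kcal/mol.

Which of the two continuum models is used, the conductor-like one or SMD, moves the barrier by no more than 0.5 kcal/mol for either solvent.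

Charges are IAO charges.

The labelled atoms are C3, C4, C8 and O9 of the lactone ring as drawn, and at them C4-C8 breaks, C3-O9 breaks, C4-C3 rises to a double bond and O9-C8 rises to a double bond.

The labelled atoms bear 0.24 e more charge, whatever its sign, at the transition state than at the reactant end of the path.

Take 100 steps computed alike whose labelled atoms bear over 0.10 e more charge, signs aside, at the transition state: acetonitrile in the conductor-like model lowers the barrier in 62 of them, leaves it about the same in 21 and raises it in 17; this step is among the 62 with the lower barrier; in SMD acetonitrile lowers this step's barrier.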